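Which bonds have to be made and broken in `C[N+:1](=[CH2:7])[C-:8](C#N)[C:2](C1CCC1)=[O:3]>>C[N:1]1[CH2:7][O:3][C:2](C2CCC2)=[C:8]1C#N`, and what stands on each side of it?

The step drawn here, read from left to right, is a ring closure of an acyl azomethine ylide to a 4-oxazoline.

C7-O3 has to be made: it is the one new bond on the product side, and no bond is broken outright. The reactant is neutral overall and carries two formal charges, the positive one on N1 and the negative one on C8. N1 bears a methyl group, is double-bonded to the methylene carbon C7 and is single-bonded to C8. C8 carries a cyano group and is bonded to the acyl carbon C2. C2 is double-bonded to O3 and bears a cyclobutyl group.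

The product carries no formal charges. It is a five-membered ring that holds one nitrogen and one oxygen. In it, O3 is bonded to both C7 and C2, and C7 is a methylene carbon between N1 and O3. As drawn, N1-C7 drops to a single bond. C2-O3 also drops to a single bond. C8-C2 rises to a double bond, which lies inside the ring.

The energies are electronic, in the gas phase; each reaction energy is taken between the reactant and the product, each at its lowest located minimum; the geometries come from B3LYP-D3(BJ)/def2-SVP and stay the same at both levels. This step's reaction energy reads -7.1 kcal/mol at M06-2X/def2-TZVP and -8.2 kcal/mol at ωB97M-V/def2-TZVP; that is a shift of -1.1 kcal/mol. Among the 55 steps counted for this class, shifts run from -1.5 kcal/mol to -0.7 kcal/mol in eight cases of ten, with a median of -1.2 kcal/mol; this step is among those counted and lies inside that span. With a further step of this class in hand, take 1.2 kcal/mol off its reaction energy at M06-2X/def2-TZVP to estimate the one at ωB97M-V/def2-TZVP, give or take 0.5 kcal/mol, that span's farthest reach from its median; the margin is on the shift between the two levels alone, not on how accurate either level is. For this step the rule yields -7.1 kcal/mol less 1.2 kcal/mol, that is -8.3 kcal/mol, where ωB97M-V/def2-TZVP gives -8.2 kcal/mol; the two values lie 0.1 kcal/mol apart, inside the margin; without the median shift the two values lie 1.1 kcal/mol apart.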